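Which bonds have to be made and broken in `FC(F)(F)[C:6]#[CH:4].C[B:9](C)[Cl:8]>>C[B:9](C)/[CH:4]=[C:6](/C(F)(F)F)[Cl:8]`? The product side has two new bonds, C4-B9 and C6-Cl8, and B9-Cl8 is gone.

As drawn, from left to right, this step is a haloboration of an alkyne, boron and the halogen adding to one side over four centres.

What are the molecules on the left? One is the terminal alkyne `[CH:4]#[C:6]C(F)(F)F`, whose triple bond joins C4 to C6. The other is the chloroborane `C[B:9](C)[Cl:8]`, in which B9 holds Cl8 and two methyl groups.

What stands on the right? There is one molecule, the alkenylborane `C[B:9](C)/[CH:4]=[C:6](\[Cl:8])C(F)(F)F`. Its C4-C6 is drawn as a double bond, where the alkyne has a triple bond.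

What sits at the reacting atoms? C4 is the terminal carbon and carries a hydrogen. C6 is the internal carbon and carries the trifluoromethyl group. The four centres of the drawn addition are C4, C6, B9 and Cl8.

Which atom takes which end of the alkyne? Boron is drawn on the carbon with the hydrogen, and chlorine on the carbon with the trifluoromethyl group.

How are they arranged across the double bond of the product? As drawn, B9 and Cl8 stand cis to each other, and B9 stands trans to the trifluoromethyl group.

In this class two molecules become one; the level is B3LYP-D3(BJ)/def2-SVP in the gas phase, for geometries and harmonic frequencies too; each reaction energy is the difference between the separate, relaxed molecules of the two sides: what the product side has, less what the reactant side has; free energies are for ideal gases at 298.15 K, each species at 1 atm.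

For this step the calculation gives a reaction energy of -19.6 kcal/mol in electronic energy and of -6.7 kcal/mol in free energy: its correction is +12.9 kcal/mol.

Two molecules end as one, so free motion has turned into vibration: the entropy term alone comes to +11.0 kcal/mol; the remaining +1.9 kcal/mol of the correction comes from zero-point energy and thermal enthalpy.

Over all 22,021 computed steps in which two molecules become one, whatever their class, none larger than 28 non-hydrogen atoms, the correction has a median of +18.1 kcal/mol, and four in five lie between +16.1 kcal/mol and +19.7 kcal/mol; for a similar step of a class not counted here: add 18.1 kcal/mol to its electronic reaction energy; margin 2.0 kcal/mol. That margin comes from the classes counted, most of them cycloadditions, and does not hold for every class: many steps that join two molecules add only about 15 kcal/mol.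

+13.7 kcal/mol is the median correction of 62 counted steps of this one class; four in five of them lie from +12.6 kcal/mol to +14.6 kcal/mol; this step's own correction lies inside that range.

With the class known, add 13.7 kcal/mol to a further step's electronic reaction energy to get the one in free energy, with a margin of 1.1 kcal/mol (how far that range reaches from its median); neither margin says how accurate a reaction energy is at this level: each measures the spread of the correction.

For this step the count of molecules alone leads to -1.5 kcal/mol, the calculation to -6.7 kcal/mol: a gap of 5.2 kcal/mol, outside the count's margin of 2.0 kcal/mol.

The class's rule on this step: -19.6 kcal/mol plus 13.7 kcal/mol gives -5.9 kcal/mol, 0.8 kcal/mol from the computed -6.7 kcal/mol, inside the class's margin of 1.1 kcal/mol; here the class's rule comes nearer.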